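`COC(=O)[N-:7][N+:6](C)=[CH2:4].C[CH:9]=[CH2:1]>>COC(=O)[N:7]1[N:6](C)[CH2:4][C@@H:9](C)[CH2:1]1`

`COC(=O)[N-:7][N+:6](C)=[CH2:4].NC(=O)[CH:9]=[CH2:1]>>COC(=O)[N:7]1[N:6](C)[CH2:4][C@@H:9](C(N)=O)[CH2:1]1`

One class holds both reactions shown: taken from left to right as drawn, either one is a 1,3-dipolar cycloaddition of an azomethine imine to an alkene.

The methyl member and the carbamoyl member share one partner on the left-hand side, the azomethine imine. In it the methylene carbon C4 is double-bonded to N6, which carries a methyl group and a formal positive charge; N6 is bonded to N7, which carries a methoxycarbonyl group and a formal negative charge. The other partner on that side is an alkene, with a double bond between C9 and the methylene carbon C1. The right-hand side of each reaction holds one neutral molecule, a five-membered ring of N7, N6, C4, C9 and C1. Two bonds are new there: C4-C9 and N7-C1. C4-N6 drops to a single bond, and C9-C1 drops to a single bond; the formal charges on N6 and N7 are gone. The one group changed from member to member stands on C9: a methyl group in the methyl member, a carbamoyl group in the carbamoyl member. On the left-hand side it sits on the alkene carbon C9, and on the right-hand side on the same atom, now the ring carbon bonded to C4 and C1. Either way it sits directly on an atom whose bonds change, and none of its own atoms is an end of a new bond.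

The same structures, those optimised at B3LYP-D3(BJ)/def2-SVP, are used at both levels; right-hand side less left-hand side, taken between the separate, relaxed molecules of the two sides: that is either member's reaction energy; reaction energies are ranked with their signs, the more negative being the lower, and not ranked at 1.0 kcal/mol or less apart; only the level changes; the reaction energies stay electronic and in the gas phase.

Taken at B3LYP-D3(BJ)/def2-SVP, the reaction energy is -49.7 kcal/mol in the methyl member's case and -51.1 kcal/mol in the carbamoyl member's, so that the carbamoyl member lies 1.4 kcal/mol lower.

At ωB97M-V/def2-TZVP, -51.6 kcal/mol is computed as the reaction energy of the methyl member, -53.1 kcal/mol as that of the carbamoyl member, so that the carbamoyl member lies 1.5 kcal/mol lower.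

Subtracting the methyl member's reaction energy from the carbamoyl member's gives the energy of a formal exchange: the carbamoyl member's reaction forwards, the methyl member's backwards.

As the level changes, the methyl member's reaction energy shifts by -1.9 kcal/mol, the carbamoyl member's by -2.0 kcal/mol; that takes the difference from -1.4 kcal/mol to -1.5 kcal/mol: a change of 0.1 kcal/mol.

Within the class (113 counted pairs from 146 reactions), this change of level shifts a reaction energy by 1.9 kcal/mol and the difference within a pair by 0.5 kcal/mol, median sizes; in eight pairs out of ten the difference changes by at most 1.0 kcal/mol; of 82 pairs with a lower member at B3LYP-D3(BJ)/def2-SVP, that member is still the lower at ωB97M-V/def2-TZVP in 72, the other one in none, and the call is too close in 10; this pair was itself counted.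

For one more pair from the class, carry the difference at B3LYP-D3(BJ)/def2-SVP over unchanged; eight times out of ten the difference at ωB97M-V/def2-TZVP lies within 1.0 kcal/mol of that; the lower member stays the lower in 72 of 82 pairs that can be ranked; the 0.5 kcal/mol of a difference compares with 1.9 kcal/mol for a reaction energy on its own: at least double; the counts compare one setting with the other and give no verdict on either level.

Held against that rule, this pair's difference changes by 0.1 kcal/mol, within the rule's 1.0 kcal/mol; the ranking is the same both times: the carbamoyl member lies lower at B3LYP-D3(BJ)/def2-SVP and at ωB97M-V/def2-TZVP.

How often such an estimate holds was counted on some computed cases of the class; for further cases it may hold less often.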